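Student: How close can somebody come to the transition state of this halide exchange from the drawn structures alone, and what does the calculation say afterwards?

Tutor: Let us begin with what the forecaster could see, and what stayed hidden. It saw the two reactants `[Cl-:6]` and `C=C[CH2:3][Br:9]`, the two products `C=C[CH2:3][Cl:6]` and `[Br-:9]`, the bonds that change, the method and the medium. It saw no energy, no distance and no bond order from the calculation. As drawn, C3 is a methylene carbon that carries Br9 and sits next to a vinyl group. Cl6-C3 forms, and C3-Br9 breaks. To keep the names straight, partner A is `[Cl-:6]`, which bears Cl6, and partner B is `C=C[CH2:3][Br:9]`, which bears C3 and Br9.

Here is how the reasoning went. The forecaster pictured a backside attack of the chloride on C3, with the bromine leaving from the opposite side. The forecaster reasoned that the vinyl group would conjugate with the p-like orbital developing on C3, and that this should take the barrier below that of a plain primary alkyl bromide. It also expected the approach to C3 to be open, since that carbon bears only two hydrogens. The forecaster argued that both anions would be stabilised by the continuum, so that the climb from the separated reactants should be neither tiny nor huge. The forecaster assumed that the exchange would be close to thermoneutral in the medium, so that the two changing bonds should be nearly balanced in bond order at the saddle point. From this it expected a central transition state. For the distances, the forecaster thought that the bromine would need a limited stretch from its normal bond length, and that the chlorine should stand at a somewhat smaller absolute distance from C3.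

Now to the calculation, starting with geometry. At the outset the optimised structure has a C3-Br9 distance of 2.02 Å at the reactant end of the path. At the saddle point the incoming halide shows a Cl6-C3 distance of 2.54 Å at the transition state. On this distance, the forecast of 2.42 Å for Cl6-C3 came out 0.12 Å too short, which counts as a hit. The leaving halide is found with a C3-Br9 distance of 2.69 Å. The forecast of 2.48 Å for C3-Br9 came out 0.21 Å too short.

Next comes the question of how far each bond has changed, and one definition is needed: by bond order is meant the Wiberg bond order in the IAO basis, by charge the IAO charge, at B3LYP-D3(BJ)/ma-def2-SVP (with p functions on hydrogen). The saddle point carries a bond order of 0.31 for Cl6-C3 at the transition state and a bond order of 0.34 for C3-Br9. Counted as progress, Cl6-C3 has covered 34% of the way to its product bond order, while C3-Br9 has covered 65% of the way to its product bond order. Over both bonds, on average the two forming and breaking bonds stand at 49% of their change in bond order. As for where the saddle point lies along the path, the blind forecast that the transition state would be central holds: the transition state is central.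

Only now do we need energies, and their convention is this: what follows is electronic energy at ωB97X-D/def2-TZVP on geometries from B3LYP-D3(BJ)/ma-def2-SVP (with p functions on hydrogen) in a conductor-like polarizable continuum model of acetonitrile wherever nothing else is named, with each barrier counted from the separated molecules; the geometries were optimised in that medium too. The geometry method itself yields a barrier in electronic energy above the separated molecules at B3LYP-D3(BJ)/ma-def2-SVP (with p functions on hydrogen) in a conductor-like polarizable continuum model of acetonitrile that comes to 11.2 kcal/mol. The split into parts is that the 0.0 kcal/mol of electronic energy to distort partner A, the 17.8 kcal/mol of electronic energy to distort partner B and the electronic interaction energy of -6.6 kcal/mol between them add up to the barrier of 11.2 kcal/mol in electronic energy above the separated molecules at B3LYP-D3(BJ)/ma-def2-SVP (with p functions on hydrogen) in a conductor-like polarizable continuum model of acetonitrile. The reaction as a whole has a -5.3 kcal/mol reaction energy in electronic energy between the separate, relaxed molecules of the two sides at ωB97X-D/def2-TZVP//B3LYP-D3(BJ)/ma-def2-SVP (with p functions on hydrogen) in a conductor-like polarizable continuum model of acetonitrile. At this level, the exchange lies further downhill than the forecaster's guess of close to thermoneutral. What remains is the height of the climb, for which the calculation finds a barrier in electronic energy above the separated molecules at ωB97X-D/def2-TZVP//B3LYP-D3(BJ)/ma-def2-SVP (with p functions on hydrogen) in a conductor-like polarizable continuum model of acetonitrile that comes to 16.3 kcal/mol. Against that value, the blind forecast of 19.0 kcal/mol for the barrier in electronic energy above the separated molecules at ωB97X-D/def2-TZVP//B3LYP-D3(BJ)/ma-def2-SVP (with p functions on hydrogen) in a conductor-like polarizable continuum model of acetonitrile came out 2.7 kcal/mol too high.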